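In the reaction `[CH:8]#[N+:5][NH-:3].C1C[C:4](=[O:9])C1>>C1C[C:4]2(C1)[NH:3][N:5]=[CH:8][O:9]2`, one hydrogen sits on each end of the three-atom chain, on C8 and on N3, and two ring methylene groups flank the carbonyl carbon C4 of the ketone. The step drawn here, read from left to right, is a 1,3-dipolar cycloaddition of a nitrile imine to a carbonyl group.

The three-atom partner, `[CH:8]#[N+:5][NH-:3]`, is a chain of C8, N5 and N3. C8 carries one hydrogen and is joined to N5 by a triple bond. N5 carries no hydrogen and a formal positive charge, while N3 carries one hydrogen and a formal negative charge. The other partner, `[O:9]=[C:4]1CCC1`, is cyclobutanone: a four-membered carbon ring in which C4 is double-bonded to O9 and three methylene groups make up the rest of the ring. No substituent other than hydrogen stands on the chain, and C4 bears ring carbons alone besides O9. Two bonds form: C8-O9 joins the carbon end of the chain to the carbonyl oxygen, and N3-C4 joins the nitrogen end to the carbonyl carbon. O9-C4 drops to a single bond. C8-N5, triple in the reactant, is a double bond in the product, and N5-N3 is drawn as a single bond on both sides. At the saddle point the reacting atoms C8, N5, N3, C4 and O9 form a ring of five atoms. The product `[CH:8]1=[N:5][NH:3][C:4]2(CCC2)[O:9]1` holds a new five-membered ring, which shares C4 with the four-membered ring, and it carries no formal charge; C4 now bears O9 and N3.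

On geometries from B3LYP-D3(BJ)/def2-SVP throughout: electronic energies in the gas phase, with barriers from the separated molecules. From B3LYP-D3(BJ)/def2-SVP to B3LYP-D3(BJ)/def2-TZVP this step's barrier goes from 7.9 kcal/mol to 10.8 kcal/mol: by +2.9 kcal/mol. That move has a median of +2.9 kcal/mol in its class (35 steps computed alike) and runs from +2.4 kcal/mol to +4.7 kcal/mol in eight of ten: this step lies inside that span. For a next step of this class computed alike: add the class's median to the barrier at B3LYP-D3(BJ)/def2-SVP and allow for 1.8 kcal/mol: in eight of ten or more of these steps the sum lay that near the barrier at B3LYP-D3(BJ)/def2-TZVP. On this step itself 7.9 kcal/mol with the median added gives 10.8 kcal/mol, 0.0 kcal/mol from the 10.8 kcal/mol at B3LYP-D3(BJ)/def2-TZVP: within that allowance; without the median added the miss is 2.9 kcal/mol; this step is itself among the 35 steps counted.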